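An ethynyl group sits on a carbonyl carbon, and the same carbon carries one nitrogen of a carbodiimide, in the reaction `C#[C:6][C:8](=O)[N:2]=[C:5]=N>>[H]/N=[C:5](/[C:6]#C)[N:2]=[C:8]=O`. A class means here the same pattern of bonds that form, break or change their order, between the same elements; its members are steps of two public data sets, computed anew.

What stands at each reacting atom in the reactant? C8 is the carbonyl carbon: it bears the oxygen by a double bond, and C6 and N2 by single bonds. C6 is the inner carbon of the ethynyl group, joined by a triple bond to a terminal carbon with one hydrogen. N2 is the inner nitrogen of the carbodiimide: its two neighbours are C8 and C5, and it holds no hydrogen. C5 is the central carbon of the carbodiimide, with two double bonds, one to N2 and one to the terminal nitrogen, which holds one hydrogen.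

Which bonds change? The C5-C6 bond forms and the C8-C6 bond breaks. The C8-N2 bond rises to a double bond, and the N2-C5 bond drops to a single bond. The triple bond of the ethynyl group stays, as do the carbon-oxygen double bond and the double bond from C5 to the terminal nitrogen.

What shape do the reacting atoms take at the saddle point? There C5, C6, C8 and N2 form a ring of four atoms.

What is new in the product? It is an isocyanate: C8 now bears two double bonds, to the oxygen and to N2, and no carbon substituent. The ethynyl group now stands on C5, which has become an imine carbon, with N2 as its third neighbour.

On geometries from B3LYP-D3(BJ)/def2-SVP throughout: electronic energies in the gas phase, with barriers from the minimum at the reactant end of the path. Between M06-2X/def2-TZVP and ωB97M-V/def2-TZVP this step's barrier moves by -1.9 kcal/mol: from 53.7 kcal/mol to 51.8 kcal/mol. In its class, 135 steps computed alike, the same change comes to +0.7 kcal/mol in the median and to between -1.7 kcal/mol and +2.5 kcal/mol in eight of ten: this step lies under the lower end of that span. For a next step of this class computed alike: add the class's median to the barrier at M06-2X/def2-TZVP and allow for 2.4 kcal/mol: in eight of ten or more of these steps the sum lay that near the barrier at ωB97M-V/def2-TZVP. This step's own sum, 54.4 kcal/mol, misses its barrier at ωB97M-V/def2-TZVP by 2.6 kcal/mol: more than the allowance; taken as it is, the barrier at M06-2X/def2-TZVP misses that at ωB97M-V/def2-TZVP by 1.9 kcal/mol; this step is itself among the 135 steps counted.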